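`FC(F)(F)[C:5](=[CH2:8])[N-:7][N+:1]#[C:3]c1cccnc1`

In the open-chain reactant, the trifluoromethyl group sits on C5, which also carries the methylene end C8 and the negatively charged nitrogen N7. The pyridine ring sits on C3, the carbon triple-bonded to the positively charged N1. The reaction as drawn is `FC(F)(F)[C:5](=[CH2:8])[N-:7][N+:1]#[C:3]c1cccnc1>>FC(F)(F)[C:5]1=[N:7][N:1]=[C:3](c2cccnc2)[CH2:8]1`. As drawn, from left to right, this step is a 1,5-electrocyclisation of an N-vinyl nitrile imine. The new bond C3-C8 forms and joins the two ends of the chain. The drawn product holds a five-membered ring and no formal charges. C5-C8 drops to a single bond and N7-C5 rises to a double bond, while C3-N1 is drawn triple in the reactant and double in the product.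

How high is the saddle point between these two structures? How does that number depend on the kind of energy quoted, and on the minimum from which the count starts?

The setting, unless another is named: electronic energy, ωB97M-V/def2-TZVP//B3LYP-D3(BJ)/def2-SVP, the gas phase, with a barrier measured from the reactant at its lowest located minimum. For this step the calculation gives a barrier of 14.6 kcal/mol at ωB97M-V/def2-TZVP//B3LYP-D3(BJ)/def2-SVP in the gas phase, in electronic energy, above the reactant at its lowest located minimum. Zero-point energy is the next term to enter, and with it the step has a barrier of 13.9 kcal/mol at ωB97M-V/def2-TZVP//B3LYP-D3(BJ)/def2-SVP in the gas phase, in electronic energy with zero-point energy, above the reactant at its lowest located minimum. Enthalpy comes next, and the step shows a barrier of 13.3 kcal/mol at ωB97M-V/def2-TZVP//B3LYP-D3(BJ)/def2-SVP in the gas phase, in enthalpy, above the reactant at its lowest located minimum. Free energy with harmonic vibrations brings a barrier of 14.9 kcal/mol at ωB97M-V/def2-TZVP//B3LYP-D3(BJ)/def2-SVP in the gas phase, in free energy (harmonic, 1 atm), above the reactant at its lowest located minimum.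

The treatment of low modes after Grimme gives each vibration an entropy between that of a harmonic oscillator and that of a free rotor, closer to the rotor the softer the vibration, and it keeps zero-point energy and enthalpy harmonic. With this treatment the step has a barrier of 14.5 kcal/mol at ωB97M-V/def2-TZVP//B3LYP-D3(BJ)/def2-SVP in the gas phase, in free energy (low modes after Grimme, 1 atm), above the reactant at its lowest located minimum. The standard state is the last term to change. For harmonic vibrations the step then shows a barrier of 14.9 kcal/mol at ωB97M-V/def2-TZVP//B3LYP-D3(BJ)/def2-SVP in the gas phase, in free energy (harmonic, 1 M), above the reactant at its lowest located minimum. With low modes after Grimme it shows a barrier of 14.5 kcal/mol at ωB97M-V/def2-TZVP//B3LYP-D3(BJ)/def2-SVP in the gas phase, in free energy (low modes after Grimme, 1 M), above the reactant at its lowest located minimum.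

Where does the count start? The zero used so far is the reactant at its lowest located minimum. The path itself begins at a minimum of the reactant, and this point is a starting point of its own: from it the step has a barrier of 15.1 kcal/mol at ωB97M-V/def2-TZVP//B3LYP-D3(BJ)/def2-SVP in the gas phase, in electronic energy, above the minimum at the reactant end of the path.

Where does the step lead? The path ends with a -36.2 kcal/mol reaction energy at B3LYP-D3(BJ)/def2-SVP in the gas phase, in electronic energy, between the minima at the two ends of the path. The calculation also finds a -47.7 kcal/mol reaction energy at ωB97M-V/def2-TZVP//B3LYP-D3(BJ)/def2-SVP in the gas phase, in electronic energy, between the minima at the two ends of the path.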